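`CC/[CH:7]=[N+:1](/C)[CH2-:9].COC[N:8]=[CH2:3]`

A: Which atoms join up when this ylide meets the imine?

B: The bonds to make are C7-N8 and C9-C3, and the step as drawn shows them: `CC/[CH:7]=[N+:1](/C)[CH2-:9].COC[N:8]=[CH2:3]>>CC[C@H:7]1[N:1](C)[CH2:9][CH2:3][N:8]1COC`. The step drawn here, read from left to right, is a 1,3-dipolar cycloaddition of an azomethine ylide to an imine.

Start with the ylide, `CC/[CH:7]=[N+:1](/C)[CH2-:9]`. N1 stands in the middle of a three-atom chain, with a formal positive charge and a methyl group. C7 is double-bonded to N1 and bears an ethyl group. C9 is a methylene end with a formal negative charge. The partner, `COC[N:8]=[CH2:3]`, is an imine: N8 is double-bonded to C3, a methylene end, and N8 bears the methoxymethyl group. C9 has to meet C3, and C7 has to meet N8.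

The drawn product is `CC[C@H:7]1[N:1](C)[CH2:9][CH2:3][N:8]1COC`. Its ring has five atoms: C7, N1, C9, C3 and N8. The ylide brings three of them, C7, N1 and C9, and the imine brings two, C3 and N8. In that ring, N1 and N8 are both joined to C7, and C9 and C3 are neighbouring methylene groups. Both formal charges are gone, and N1 keeps its methyl group, C7 its ethyl group and N8 its methoxymethyl group. None of the drawn bonds breaks in this step: C7-N1 drops to a single bond, and N8-C3 drops to a single bond.

Now to the path. The path has a single stage. What follows is electronic energy at B3LYP-D3(BJ)/def2-SVP in the gas phase, with each barrier counted from the complex of the two partners, wherever nothing else is named. Bond orders are Wiberg bond orders in the IAO basis.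

On the climb, look at C7-N8 and C9-C3: once 25% of the stretch of the path in which the bonds change lies behind, the electronic energy at B3LYP-D3(BJ)/def2-SVP in the gas phase has come to 1.6 kcal/mol above the complex of the two partners; C7-N8 measures 2.45 Å (bond order 0.20), C9-C3 measures 2.32 Å (0.33).

Where does the transition state lie? The transition state lies at 26% of the stretch of the path in which the bonds change.

How high is the barrier at that saddle point? The calculation gives a barrier of 1.6 kcal/mol above the complex of the two partners, in electronic energy at B3LYP-D3(BJ)/def2-SVP in the gas phase. Beside it stands a barrier of 2.1 kcal/mol above the complex of the two partners, in electronic energy at ωB97M-V/def2-TZVP//B3LYP-D3(BJ)/def2-SVP in the gas phase.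

How far have the two forming bonds come at the transition state, by bond order? The two forming bonds have made 21% of their change in bond order at the transition state, on average: by that measure (under 40% early, over 60% late) it is early; where it lies on the way, in per cent of the stretch, is another measure. That transition state is endo, and its reacting atoms form a ring of five atoms.

Where do C7-N8 and C9-C3 stand near the close of that stretch? Once 99% of the stretch of the path in which the bonds change lies behind, the electronic energy at B3LYP-D3(BJ)/def2-SVP in the gas phase has come to 39.5 kcal/mol below the complex of the two partners; C7-N8 measures 1.55 Å (bond order 0.92), C9-C3 measures 1.58 Å (0.96).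

At 99% of that stretch the path is not yet at its end: the energy there lies 11.9 kcal/mol above the minimum at the product end of the path. The step as a whole has a reaction energy of -51.4 kcal/mol between the minima at the two ends of the path, in electronic energy at B3LYP-D3(BJ)/def2-SVP in the gas phase.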